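Look at the reaction as drawn for the trimethylsilyl member: `C[Si](C)(C)/[CH:5]=[CH:6]/[CH2:7][B:3](Cl)Cl>>C[Si](C)(C)[C@H:5]([CH:6]=[CH2:7])[B:3](Cl)Cl`. Which groups sit where? Boron carries two chlorines and is bonded to C7, at one end of a three-carbon chain. C6 is the middle carbon, and C5 at the other end carries the trimethylsilyl group. Now swap that one group for a cyano group and you have the partner, `N#C/[CH:5]=[CH:6]/[CH2:7][B:3](Cl)Cl`, with everything else left alone. What has to happen in each? B3-C5 forms and B3-C7 breaks, while C6-C5 drops to a single bond and C7-C6 rises to a double bond. Boron walks from one end of the chain to the other. Notice where the change sits: on C5, the very atom that gains the bond to boron.

What would you predict from the structures alone? The forecaster reasoned that boron would be the electrophilic partner and the double bond the nucleophile. A cyano group on C5 should pull density out of the double bond, and that should leave a poorer nucleophile. Its conjugation with the double bond would be lost once the double bond moved, and the forecaster reasoned that the transition state would inherit part of that cost. A trimethylsilyl group on C5 should release density into the double bond and make C5 a better partner for boron. The forecaster judged that a carbon bearing both silicon and boron would not be penalised. The forecaster concluded that the trimethylsilyl member would have the lower barrier, and it guessed a size for the gap.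

Unless something else is named, an energy here is an electronic energy at ωB97M-V/def2-TZVP on geometries from B3LYP-D3(BJ)/def2-SVP in the gas phase, and a barrier is counted from the reactant at its lowest located minimum. The blind forecast that the trimethylsilyl member would have the lower barrier holds: the barrier in electronic energy above the reactant at its lowest located minimum at ωB97M-V/def2-TZVP//B3LYP-D3(BJ)/def2-SVP in the gas phase for the trimethylsilyl member, 19.0 kcal/mol, is lower than that for the cyano member, 26.2 kcal/mol. How wide is the gap between the two members? The barrier in electronic energy above the reactant at its lowest located minimum at ωB97M-V/def2-TZVP//B3LYP-D3(BJ)/def2-SVP in the gas phase of the cyano member lies 7.2 kcal/mol above that of the trimethylsilyl member. The blind forecast of 3.0 kcal/mol for the gap by which the trimethylsilyl member would lie below the other, both barriers taken in electronic energy above the reactant at its lowest located minimum at ωB97M-V/def2-TZVP//B3LYP-D3(BJ)/def2-SVP in the gas phase, came out 4.2 kcal/mol too small.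

Now go to the transition states, and keep the bonds apart. The bond orders are of Wiberg's kind, in the IAO basis, at B3LYP-D3(BJ)/def2-SVP. You changed the group on C5. Start with B3-C5, then take B3-C7, and ask how far each has come at the saddle point. Compare the two members bond by bond. The two members are about the same in the mean share of their change in bond order that the two forming and breaking bonds have made, the share of its change in bond order that B3-C5 has made, the share of its change in bond order that B3-C7 has made and the synchronicity, all at the transition state. Now stay with the trimethylsilyl member alone and set its two bonds against each other. At the transition state of the trimethylsilyl member, B3-C7 is less advanced than B3-C5. Where on the path do the saddle points stand? The transition state is central in both members.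

And where does each step end? You begin with a double bond at C6-C5 and finish with one at C7-C6, whichever group you chose. The reaction energy in electronic energy between the separate, relaxed molecules of the two sides at ωB97M-V/def2-TZVP//B3LYP-D3(BJ)/def2-SVP in the gas phase for the trimethylsilyl member, -4.9 kcal/mol, is lower than that for the cyano member, 4.3 kcal/mol. One thing remains: the same pair of barriers on the level used for the geometries. The barrier in electronic energy above the reactant at its lowest located minimum at B3LYP-D3(BJ)/def2-SVP in the gas phase for the cyano member, 29.0 kcal/mol, is higher than that for the trimethylsilyl member, 21.2 kcal/mol.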